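How does this acid become a ring, and what margin do I keep on the barrier of a step like it?

Start with the drawing, `N/[CH:7]=[CH:3]/[C:2](O)=[O:1]>>N[C@H:7]1[O:1][C:2](O)=[CH:3]1`: an amino group and one hydrogen sit on C7, one hydrogen sits on C3, and C2 carries a hydroxyl group beside its carbonyl oxygen O1.

The steps classed with this one are steps that start from one molecule, taken from a public data set and computed anew; they share one pattern of bonds with it: a carbon-oxygen bond forms, a carbon-carbon single bond becomes a double bond, a carbon-carbon double bond becomes a single bond and a carbon-oxygen double bond becomes a single bond.

The sorting looks at the changing bonds and at which of them share an atom, at nothing beyond in the molecule; the members hold up to 8 non-hydrogen atoms.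

The reactant is an open-chain carboxylic acid with the amino group at the other end of its carbon-carbon double bond. C3 stands between the acid carbon C2 and the amino-bearing C7, and C3-C7 is the double bond of the chain. O1 is the atom that bonds to C7: C7-O1 forms, and it is the one new bond in the drawing. C3-C7 drops to a single bond, C2-C3 rises to a double bond, and C2-O1 drops to a single bond. New in the product is a four-membered ring holding one oxygen, with O1 bridging C7 and C2. C7 now bears the amino group, a hydrogen and O1, while C2 bears the hydroxyl group, O1 and the double bond to C3.

The two barriers are taken from the minimum at the reactant end of the path; one level serves throughout, B3LYP-D3(BJ)/def2-SVP in the gas phase, for geometries and harmonic frequencies too; in this class one molecule passes through the saddle point.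

A barrier with zero-point energy is the electronic barrier plus the change in the energy that vibrations retain at absolute zero.

-0.4 kcal/mol: that is the correction of this step, whose barrier is 43.7 kcal/mol in electronic energy and 43.3 kcal/mol with zero-point energy.

Four in five of 108 counted steps of the class show a correction from -1.6 kcal/mol to -0.3 kcal/mol, median -0.9 kcal/mol; this step's correction lies inside that range.

The rule to carry over: electronic barrier less 0.9 kcal/mol gives the barrier with zero-point energy, within 0.7 kcal/mol for at least four in five counted steps.

Here: 42.8 kcal/mol with the median correction, 43.3 kcal/mol by the calculation: 0.5 kcal/mol apart, inside the margin.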